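`Br[C:5]#[N+:4][O-:1].C[C:3](C)=[CH:9]c1ccccc1>>C[C:3]1(C)[C:5](Br)=[N:4][O:1][C@H:9]1c1ccccc1`

`Br[C:5]#[N+:4][O-:1].COC(=O)[CH:9]=[C:3](C)C>>COC(=O)[C@@H:9]1[O:1][N:4]=[C:5](Br)[C:3]1(C)C`

The pair shown is made of two reactions of a single class: each time, from left to right as drawn, a 1,3-dipolar cycloaddition of a nitrile oxide to an alkene.

The two structures differ in one group, the group on C9: a phenyl ring in the phenyl member, a methoxycarbonyl group in the methoxycarbonyl member. On the left-hand side of each reaction stand two molecules. One is bromonitrile oxide, the same in both members: C5 carries the bromine, a triple bond joins C5 to N4, and N4, with a positive formal charge, is bonded to O1, with a negative one. The other is an alkene whose double bond joins C3, carrying two methyl groups, to C9, carrying one hydrogen and the varied group. On the right-hand side stands one molecule in each member, with a ring of five atoms: O1, N4, C5, C3 and C9. Two bonds are new there, C5-C3 and O1-C9, and they close the ring. C5-N4 is a double bond on that side, C3-C9 drops to a single bond, and the formal charges on N4 and O1 are gone. The varied group sits directly on C9, an atom whose bonds change, on both sides: in the alkene on the left, in the ring on the right. None of the group's own atoms is among those whose bonds change.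

For both members the reaction energy is taken between the separate, relaxed molecules of the two sides, right-hand side less left-hand side; which member has the lower, that is the more negative, reaction energy is said only for differences above 1.0 kcal/mol; gas phase and electronic energy are common to the four reaction energies; structures are not part of the comparison: reactants and products are those optimised at B3LYP-D3(BJ)/def2-SVP for both levels.

At B3LYP-D3(BJ)/def2-SVP the phenyl member shows a reaction energy of -50.1 kcal/mol, the methoxycarbonyl member one of -43.8 kcal/mol: a difference of 6.3 kcal/mol, and the phenyl member lies lower.

At B3LYP-D3(BJ)/def2-TZVP the reaction energy of the phenyl member is -46.4 kcal/mol and that of the methoxycarbonyl member -40.6 kcal/mol: the phenyl member is lower in reaction energy by 5.8 kcal/mol.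

Run the methoxycarbonyl member's reaction forwards and the phenyl member's backwards, on paper: the energy of that exchange is the methoxycarbonyl member's reaction energy less the phenyl member's.

Between B3LYP-D3(BJ)/def2-SVP and B3LYP-D3(BJ)/def2-TZVP the shifts in reaction energy are +3.7 kcal/mol for the phenyl member, +3.2 kcal/mol for the methoxycarbonyl member; the difference was +6.3 kcal/mol and becomes +5.8 kcal/mol: a change of 0.5 kcal/mol.

Within the class (935 counted pairs from 1,017 reactions), signs aside, the median is 4.4 kcal/mol for a reaction energy's shift and 0.5 kcal/mol for a difference's change, and 0.9 kcal/mol bounds the change in eight pairs out of ten; 676 pairs can be ranked at B3LYP-D3(BJ)/def2-SVP, and at B3LYP-D3(BJ)/def2-TZVP the ranking is unchanged in 591, reversed in none and lost, as too close, in 85; this pair is one of the pairs counted for the class.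

On a further pair from this class, the difference at B3LYP-D3(BJ)/def2-SVP is kept as the estimate at B3LYP-D3(BJ)/def2-TZVP, with 0.9 kcal/mol either way covering eight cases out of ten; the lower member stays the lower in 591 of 676 pairs that can be ranked; a difference changes by 0.5 kcal/mol in the median, a reaction energy on its own shifts by 4.4 kcal/mol: at least twice as much; the 0.9 kcal/mol reflects how the differences scatter, not how accurate either level is.

This pair: a change of 0.5 kcal/mol in the difference, within the 0.9 kcal/mol that covers eight pairs in ten; the ranking is the same both times: the phenyl member lies lower at B3LYP-D3(BJ)/def2-SVP and at B3LYP-D3(BJ)/def2-TZVP.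

How often such an estimate holds was counted on some computed cases of the class; for further cases it may hold less often.

The reaction energies are better taken from ωB97M-V/def2-TZVP, which on the same geometries gives -58.5 kcal/mol for the phenyl member and -52.8 kcal/mol for the methoxycarbonyl member.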